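`O[C:4]1=[N:3][O:6][C:8](O)([CH3:2])C1`

The smallest ring that holds the breaking and forming bonds at the saddle point has four atoms: the methyl carbon C2, the carbon C8 that it leaves, the carbon C4 that it reaches, and the one ring atom joining them. The starting molecule is `O[C:4]1=[N:3][O:6][C:8](O)([CH3:2])C1`, and the whole step reads `O[C:4]1=[N:3][O:6][C:8](O)([CH3:2])C1>>O[C@:4]1([CH3:2])C[C-:8](O)[O+:6]=[N:3]1`.

What can be read from the drawing? In the reactant C8 carries a hydroxyl group and the methyl carbon C2, and it is bonded to O6. O6 is bonded to N3, and N3 is doubly bonded to C4, which bears the other hydroxyl group. A methylene group links C4 and C8 and completes a five-membered ring.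

Which bonds have to change? C8-C2 breaks and C2-C4 forms, so the methyl group moves across the methylene bridge to the other carbon. In the product `O[C@:4]1([CH3:2])C[C-:8](O)[O+:6]=[N:3]1` C4 has four single bonds, the double bond is drawn between N3 and O6, C8 bears a formal negative charge and O6 a formal positive one.

How high is the barrier for such a methyl shift, and where does the product lie against the reactant? An energy needs a convention, and it is this: unless something else is named, an energy here is an electronic energy at B3LYP-D3(BJ)/def2-SVP in the gas phase, and a barrier is counted from the minimum at the reactant end of the path. The calculation gives an 80.2 kcal/mol barrier in electronic energy above the minimum at the reactant end of the path at B3LYP-D3(BJ)/def2-SVP in the gas phase. For the product end it gives a reaction energy of 44.7 kcal/mol in electronic energy between the minima at the two ends of the path at B3LYP-D3(BJ)/def2-SVP in the gas phase.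

How much does the number move when the level changes while the structures stay as they were optimised? The same functional taken by itself, in the same basis set, comes next, and the calculation gives an 80.8 kcal/mol barrier in electronic energy above the minimum at the reactant end of the path at B3LYP/def2-SVP//B3LYP-D3(BJ)/def2-SVP in the gas phase. As for the shift, going from B3LYP-D3(BJ)/def2-SVP to B3LYP/def2-SVP//B3LYP-D3(BJ)/def2-SVP, in electronic energy in the gas phase, moves the barrier, counted from the minimum at the reactant end of the path, by 0.6 kcal/mol, which counts as about the same. The product end comes out with a reaction energy of 44.8 kcal/mol in electronic energy between the minima at the two ends of the path at B3LYP/def2-SVP//B3LYP-D3(BJ)/def2-SVP in the gas phase.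

What does another functional in another basis set give? The calculation finds an 85.0 kcal/mol barrier in electronic energy above the minimum at the reactant end of the path at M06-2X/def2-TZVP//B3LYP-D3(BJ)/def2-SVP in the gas phase. Against the geometry's own level, going from B3LYP-D3(BJ)/def2-SVP to M06-2X/def2-TZVP//B3LYP-D3(BJ)/def2-SVP, in electronic energy in the gas phase, raises the barrier, counted from the minimum at the reactant end of the path, by 4.8 kcal/mol. Beside it stands a reaction energy of 45.3 kcal/mol in electronic energy between the minima at the two ends of the path at M06-2X/def2-TZVP//B3LYP-D3(BJ)/def2-SVP in the gas phase.

And the remaining functional, in that same basis set? Here the calculation gives an 84.1 kcal/mol barrier in electronic energy above the minimum at the reactant end of the path at ωB97M-V/def2-TZVP//B3LYP-D3(BJ)/def2-SVP in the gas phase. Its product end shows a reaction energy of 43.7 kcal/mol in electronic energy between the minima at the two ends of the path at ωB97M-V/def2-TZVP//B3LYP-D3(BJ)/def2-SVP in the gas phase. As for the barrier, going from B3LYP-D3(BJ)/def2-SVP to ωB97M-V/def2-TZVP//B3LYP-D3(BJ)/def2-SVP, in electronic energy in the gas phase, raises the barrier, counted from the minimum at the reactant end of the path, by 3.9 kcal/mol.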